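In `Fc1cc[c:1]([N+:4]#[C-:8])cc1>>Fc1cc[c:1]([C:8]#[N:4])cc1`, the bond C1-C8 has to be made and the bond C1-N4 has to be broken. That is one bond formed and one bond broken, and both belong to the same ring carbon, C1.

What is the starting structure? It is `[C-:8]#[N+:4][c:1]1ccc(F)cc1`, a benzene ring of six carbon atoms with a fluorine atom on one carbon and the isocyano group on the carbon opposite. In that group the ring carbon C1 is bonded to N4, and C8 has N4 as its one neighbour. The two atoms of the group are joined by a triple bond. As drawn, N4 carries a formal positive charge and C8 a formal negative charge.

What is the end structure? It is `[N:4]#[C:8][c:1]1ccc(F)cc1`, the same ring with the same fluorine atom, and the cyano group on C1. Here C8 stands on the ring and N4 is the end atom of the group. Neither atom carries a formal charge as drawn. The triple bond between the two atoms is drawn on both sides of the arrow.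

Does anything enter or leave? Nothing does: the two structures hold the same atoms, so one molecule turns into an isomer of itself, with no partner. The fluorine atom and the four ring hydrogens keep their places as drawn.

What happens at C1, then? C1 exchanges one neighbour for another within a single group. The group is whole at both ends of the arrow, and the atom bonded to the ring is C8 in place of N4.

How high is the saddle point between these two structures?

No structure was relaxed in a solvent: each number there rests on single points at the gas-phase geometries and is set against the gas phase; energies are electronic, at B3LYP-D3(BJ)/def2-SVP, the barrier counted from the minimum at the reactant end of the path; 0.5 kcal/mol or less counts as about the same. For the passage from the isocyano structure to the cyano structure, the calculation finds a barrier of 41.9 kcal/mol in the gas phase.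

In acetonitrile the conductor-like model raises the barrier by 0.4 kcal/mol and SMD lowers it by 0.4 kcal/mol: both count as about the same as in the gas phase. In toluene the conductor-like model raises the barrier by 0.2 kcal/mol and SMD lowers it by 0.2 kcal/mol: both count as about the same as in the gas phase. Between the two solvents in the conductor-like model the barrier differs by 0.2 kcal/mol, which counts as about the same.

Charges are IAO charges. The labelled atoms are C1, the ring carbon, and N4 and C8, the two atoms of the group on it; at them C1-C8 forms and C1-N4 breaks. Signs aside, the labelled atoms bear about as much charge at the transition state as at the reactant end of the path. In every 100 steps computed alike whose labelled atoms bear about as much charge, signs aside, at the transition state, acetonitrile in the conductor-like model lowers the barrier in 51, raises it in 16 and leaves it about the same in 33: this step belongs to the 33 with about the same barrier; in SMD acetonitrile leaves this step's barrier about the same.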